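`CCc1ccc[n:3][c:4]1[N:6]=[N+:2]=[N-:8]>>CCc1ccc[n:3]2[c:4]1[n:6][n:2][n:8]2`

`Fc1ccc[n:3][c:4]1[N:6]=[N+:2]=[N-:8]>>Fc1ccc[n:3]2[n:8][n:2][n:6][c:4]12`

As drawn, from left to right, either reaction is an azide-tetrazole ring closure.

The two structures differ at a single ring position: the ethyl member bears an ethyl group on the carbon where the fluoro member bears a fluorine atom. Each reactant is a pyridine with an azide group on C4, the ring carbon bonded to the ring nitrogen N3. The azide is a chain of three nitrogen atoms: N6 is bonded to C4, N2 stands in the middle with the formal positive charge, and N8 is the chain end with the formal negative charge. In both members the chain end N8 bonds to the ring nitrogen. As drawn, one bond forms, N3-N8, and none breaks. C4-N6, a single bond in the reactant, gains double-bond character. C4 has two ring neighbours, N3 and the carbon that carries the changed group, so the group stands next to C4 and is bonded to neither N3 nor any azide nitrogen. Each product is a fused bicycle: a five-membered tetrazole ring of C4, N6, N2, N8 and N3 shares N3 and C4 with the six-membered ring, and the changed group stays on its carbon.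

The geometries come from the gas phase for both media; at 1.0 kcal/mol or less a gap counts as too close to call; either member's barrier starts from the reactant at its lowest located minimum; all barriers here are electronic energies from one level, B3LYP-D3(BJ)/def2-SVP.

In the gas phase one finds a barrier of 19.5 kcal/mol for the ethyl member and of 21.1 kcal/mol for the fluoro member: the ethyl member has the lower barrier, by 1.6 kcal/mol.

For the ethyl member the barrier in a conductor-like polarizable continuum model of acetonitrile is 18.5 kcal/mol, for the fluoro member it is 19.5 kcal/mol: the two lie 1.0 kcal/mol apart, too close to call.

With the change of medium the ethyl member's barrier moves by -1.0 kcal/mol and the fluoro member's by -1.6 kcal/mol: the gap (the fluoro member's barrier less the ethyl member's) goes from +1.6 kcal/mol to +1.0 kcal/mol and so moves by 0.6 kcal/mol.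

Taking the counted pairs of the class together, 424 pairs of 368 reactions, a single barrier moves by a median of 1.0 kcal/mol, the gap of a pair by a median of 0.3 kcal/mol, signs left aside; eight of ten gaps stay within 0.5 kcal/mol; counted over the 82 pairs whose gap is called in the gas phase: the same order in the conductor-like model of acetonitrile in 59, the other order in none, too close to call in 23; the count takes in this pair too.

As for a further pair of this class, the gap in the conductor-like model of acetonitrile is estimated as the gap in the gas phase, plus or minus 0.5 kcal/mol in eight cases of ten; a single barrier is another matter: its median move, 1.0 kcal/mol, is at least twice the gap's, 0.3 kcal/mol; the 0.5 kcal/mol comes from the spread of the gaps' moves and says nothing of the error of the continuum model.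

With 0.6 kcal/mol, the move of this pair's gap lies beyond the allowance of 0.5 kcal/mol; the order of the two is called in the gas phase and too close to call in the conductor-like model of acetonitrile.

How often such an estimate holds was counted on some computed cases of the class; for further cases it may hold less often.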